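`C[Si](C)(C)O[C:1](=[CH:4]/[CH:2]=[CH2:5])/[CH:10]=[CH:8]\[CH3:9]`

Start with the groups you can read off the drawing: a methyl carbon, C9, at one end of a chain of seven carbons, a methylene carbon, C5, at the other end, and a trimethylsilyloxy group on C1, in this reaction: `C[Si](C)(C)O[C:1](=[CH:4]/[CH:2]=[CH2:5])/[CH:10]=[CH:8]\[CH3:9]>>C[Si](C)(C)O[C:1](/[CH:4]=[CH:2]\[CH3:5])=[CH:10]/[CH:8]=[CH2:9]`. As drawn, from left to right, this step is a [1,7]-sigmatropic hydrogen shift.

What is the reactant, then? It is an open-chain triene with its three carbon-carbon double bonds at C8-C10, C1-C4 and C2-C5. The chain runs C9, C8, C10, C1, C4, C2, C5. Where does the oxygen stand? On C1, the fourth carbon counted from either end. C1 carries no hydrogen, and the oxygen links it to the silicon of the trimethylsilyl group. C8, C10, C4 and C2 each carry one hydrogen.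

Now the reacting atoms. C9 bears three hydrogens, and one of them is H9, the atom that travels. C5 bears two hydrogens and is the atom that receives it. Which bonds change? H9-C9 breaks and H9-C5 forms. Along the chain, every carbon-carbon link between C9 and C5 changes its order. C9-C8 rises to a double bond, C8-C10 drops to a single bond, C10-C1 rises to a double bond, C1-C4 drops to a single bond, C4-C2 rises to a double bond, and C2-C5 drops to a single bond.

What is new in the product? C5 is now a methyl carbon, C9 is now a methylene end, and the oxygen on C1 stays in place. Leave out the labels and the product has the same drawn structure as the reactant.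

Geometries from B3LYP-D3(BJ)/def2-SVP; on them electronic energies in the gas phase, barriers from the reactant at its lowest located minimum. This step's barrier is 22.3 kcal/mol at B3LYP-D3(BJ)/def2-SVP and 27.9 kcal/mol at ωB97M-V/def2-TZVP: it moves by +5.6 kcal/mol. The 151 steps of its class computed alike show +6.5 kcal/mol in the median for that change, eight of ten between +5.7 kcal/mol and +7.3 kcal/mol: this step lies under the lower end of that span. What to allow for on a next step of this class computed alike: 0.8 kcal/mol around the barrier at B3LYP-D3(BJ)/def2-SVP with the class's median added, as in eight of ten or more of these steps. This step's own sum, 28.8 kcal/mol, misses its barrier at ωB97M-V/def2-TZVP by 0.9 kcal/mol: more than the allowance.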